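The 3-furyl member: `C[C:1]1=[C:3](c2ccoc2)[CH2:8][C:2](=[O:4])[CH2:5]1>>C[C:1]([C:3](c1ccoc1)=[CH2:8])=[CH2:5].[C-:2]#[O+:4]`. The oxazol-2-yl member: `C[C:1]1=[C:3](c2ncco2)[CH2:8][C:2](=[O:4])[CH2:5]1>>C[C:1]([C:3](c1ncco1)=[CH2:8])=[CH2:5].[C-:2]#[O+:4]`.

Taken from left to right as drawn, the one reaction is a cheletropic loss of carbon monoxide from a cyclic ketone to a diene and so is the other.

One group separates the two structures: C3 carries a 3-furyl group in the 3-furyl member and an oxazol-2-yl group in the oxazol-2-yl member. The 3-furyl group is attached through a carbon that has no bond to its oxygen, the oxazol-2-yl group through the carbon that lies between its nitrogen and its oxygen. The left-hand side of each reaction holds one molecule, a cyclic ketone with a five-membered ring. That ring runs C1, C3, C8, C2, C5 and back to C1, with O4 on the carbonyl carbon C2 and a double bond at C3-C1. The right-hand side holds two molecules: an open-chain diene and carbon monoxide, which consists of C2 and O4. Two bonds break, C8-C2 and C5-C2. C8-C3 rises to a double bond, C1-C5 rises to a double bond, and C3-C1 drops to a single bond. C2-O4, drawn double on the left-hand side, is drawn triple on the right-hand side. On the left-hand side the changed group stands on C3, an atom whose bonds change, and C8 lies between C3 and C2. On the right-hand side it stands on C3 as an inner carbon of the diene, bonded to C8 and C1.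

Lower means more negative or less positive, and a lower member is named only where the two differ by more than 1.0 kcal/mol; one definition serves both members: right-hand side less left-hand side, taken between the separate, relaxed molecules of the two sides; the four reaction energies are electronic energies, computed at B3LYP-D3(BJ)/def2-SVP; the four numbers rest on the structures optimised in the gas phase.

In the gas phase, 34.4 kcal/mol is computed as the reaction energy of the 3-furyl member, 35.8 kcal/mol as that of the oxazol-2-yl member: a difference of 1.4 kcal/mol, and the 3-furyl member lies lower.

Taken in a conductor-like polarizable continuum model of toluene, the reaction energy is 35.9 kcal/mol in the 3-furyl member's case and 37.2 kcal/mol in the oxazol-2-yl member's; the 3-furyl member's reaction energy is the lower of the two, by 1.3 kcal/mol.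

Run the oxazol-2-yl member's reaction forwards and the 3-furyl member's backwards, on paper: the energy of that exchange is the oxazol-2-yl member's reaction energy less the 3-furyl member's.

Between the gas phase and the conductor-like model of toluene the shifts in reaction energy are +1.5 kcal/mol for the 3-furyl member, +1.4 kcal/mol for the oxazol-2-yl member: the difference goes from +1.4 kcal/mol to +1.3 kcal/mol, a change of 0.1 kcal/mol.

The count for this class covers 320 pairs built from 264 reactions: the median shift of a reaction energy is 1.3 kcal/mol in size, the median change of a difference 0.2 kcal/mol; eight in ten differences change by 0.4 kcal/mol or less; for the 192 pairs that can be ranked in the gas phase, the ranking in the conductor-like model of toluene is the same in 178, reversed in none and too close to call in 14; this pair is part of that count.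

For a pair of the class that was not counted, take the difference in the conductor-like model of toluene to be its value in the gas phase: within 0.4 kcal/mol of that value eight times out of ten; of the 192 ranked pairs the ranking survives in 178; one reaction energy alone shifts by 1.3 kcal/mol in the median, at least double the 0.2 kcal/mol of a difference; the counts compare one setting with the other and give no verdict on the continuum model.

This pair: a change of 0.1 kcal/mol in the difference, within the 0.4 kcal/mol that covers eight pairs in ten; the ranking is the same both times: the 3-furyl member lies lower in the gas phase and in the conductor-like model of toluene.

How often such an estimate holds was counted on some computed cases of the class; for further cases it may hold less often.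

On the same geometries the more reliable ωB97M-V/def2-TZVP gives gas-phase reaction energies of +27.8 kcal/mol for the 3-furyl member and +29.1 kcal/mol for the oxazol-2-yl member.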